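`[H]/[O+]=[C-:1]/[C:3](=[C:7]=[O:2])[CH3:5]`

One bond to make, one to break: C5-C7 forms and C5-C3 breaks. C5 is the methyl carbon, so this is the methyl group moving from C3 to its neighbour C7. Whole reaction: `[H]/[O+]=[C-:1]/[C:3](=[C:7]=[O:2])[CH3:5]>>O[C:1]#[C:3][C:7](=[O:2])[CH3:5]`.

Reactant, `[H]/[O+]=[C-:1]/[C:3](=[C:7]=[O:2])[CH3:5]`. Reading it: C1 carries the oxygen with its hydrogen, and the drawing puts a negative formal charge on C1 and a positive one on that oxygen. C3 is bonded to C1, to the methyl carbon C5, and by a double bond to C7. C7 has a double bond to O2, so C3, C7 and O2 make a cumulated chain.

Product, `O[C:1]#[C:3][C:7](=[O:2])[CH3:5]`. It carries no formal charges. C1 holds a neutral hydroxy group, C1 and C3 are joined by a triple bond, and C7 is a ketone carbon bearing the methyl group, C3 and O2.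

Counting neighbours helps me keep this straight. In the reactant, C3 has three carbon neighbours (C1, C5, C7) and C7 has two neighbours (C3, O2). In the product, C3 has two (C1, C7) and C7 has three (C3, C5, O2). The three hydrogens stay on C5, and the oxygen on C1 keeps its hydrogen.

The drawings also differ in three other bonds. C1-C3 is drawn single in the reactant and triple in the product. C7-C3 is drawn double in the reactant and single in the product, and so is the bond from C1 to its oxygen. In the calculation, three of the labelled atoms, C3, C5 and C7, form a ring at the transition state, and C1-C3 lies outside it.

Open points. Is there an intermediate on the way from one end to the other? Where on the path does the transition state lie? How high is it, and what energy separates the two ends?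

Conventions for these notes: the level is B3LYP-D3(BJ)/def2-SVP in the gas phase and the energies are given in electronic energy, unless something else is named; a barrier is counted from the minimum at the reactant end of the path. Also, by bond order is meant the Wiberg bond order in the IAO basis.

As for an intermediate, the path runs in one stage.

Now the top of the climb, where the ring of three stands. The two bonds to look at there are the ones joining C5 to its two neighbours in the ring. 65% into the stretch of the path in which the bonds change, the electronic energy at B3LYP-D3(BJ)/def2-SVP in the gas phase stands at 41.7 kcal/mol above the minimum at the reactant end of the path; C5-C7 is 1.87 Å long (bond order 0.47), C5-C3 is 1.96 Å long (0.40).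

So where does that put the transition state? The transition state lies at 65% of the stretch of the path in which the bonds change, and judged by how far the bond changes have come, the transition state is central.

And its height? The climb to this saddle point comes out as a barrier of 41.7 kcal/mol in electronic energy above the minimum at the reactant end of the path at B3LYP-D3(BJ)/def2-SVP in the gas phase. Beside it stands a barrier of 46.5 kcal/mol in electronic energy above the minimum at the reactant end of the path at ωB97M-V/def2-TZVP//B3LYP-D3(BJ)/def2-SVP in the gas phase.

Next, on toward the end of the stretch: what is left of C5-C3, and what has C5-C7 become? 97% into the stretch of the path in which the bonds change, the electronic energy at B3LYP-D3(BJ)/def2-SVP in the gas phase stands at 14.4 kcal/mol above the minimum at the reactant end of the path; C5-C7 is 1.58 Å long (bond order 0.91), C5-C3 is 2.25 Å long (0.05).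

At 97% of that stretch the path is not yet at its end: the energy there lies 25.8 kcal/mol above the minimum at the product end of the path. The calculation gives a -11.4 kcal/mol reaction energy in electronic energy between the minima at the two ends of the path at B3LYP-D3(BJ)/def2-SVP in the gas phase.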